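`C[B:7](C)[O:2][CH:5]=[CH2:9].C[CH:6]=[O:3]`

The ring of atoms in which the bonds change runs from B7 through O2, C5, C9, C6 and O3 back to B7, in the step as drawn: `C[B:7](C)[O:2][CH:5]=[CH2:9].C[CH:6]=[O:3]>>C[B:7](C)[O:3][C@H:6](C)[CH2:9][CH:5]=[O:2]`. As drawn, from left to right, this step is an aldol addition of a boron enolate to an aldehyde over a ring of six in which boron passes from the enolate's oxygen to the aldehyde's. The left side has two molecules. One is the enolate, a dimethylboron group on O2 of an enol whose double bond joins C5 to a methylene end, C9. The other is acetaldehyde, with its carbonyl group between C6 and O3. The right side has one molecule, a butanal chain. C5 is the carbon of its aldehyde group, with O2 as the oxygen, and O3 now links C6 to the dimethylboron group. Two bonds are new on the product side: C9-C6, between the enolate's methylene end and the carbonyl carbon of acetaldehyde, and B7-O3. One bond is gone: O2-B7. C5-O2 rises to a double bond. C9-C5 drops to a single bond, and O3-C6 drops to a single bond. On the right, C6 bears four different groups, and the drawing gives it one definite configuration. Everything here is at B3LYP-D3(BJ)/def2-SVP in the gas phase, the geometries and harmonic frequencies too; in this class two molecules become one; a reaction energy here is the product side's energy less the reactant side's, taken between the separate, relaxed molecules of the two sides. For this step the calculation gives a reaction energy of -28.0 kcal/mol in electronic energy and of -24.3 kcal/mol with zero-point energy: its correction is +3.7 kcal/mol. Every vibration keeps some energy even at absolute zero, its zero-point energy; one molecule made from two has more vibrations than the two had together. Over 22,029 computed steps of every class in which two molecules become one (up to 28 non-hydrogen atoms), the middle one of the corrections is +4.5 kcal/mol; four in five stay between +3.4 kcal/mol and +5.6 kcal/mol; for a similar step of a class not counted here: add 4.5 kcal/mol to its electronic reaction energy; margin 1.1 kcal/mol. That count is mostly of cycloadditions, though, and a whole class of any kind can lie outside its margin. Within the class, over 54 counted steps, the correction has its median at +4.2 kcal/mol; +3.5 kcal/mol to +4.8 kcal/mol holds four of five; this step lies inside that range. The reaction energy with zero-point energy of a further step of this class is estimated by its electronic reaction energy plus 4.2 kcal/mol, the margin being 0.7 kcal/mol, that range's farthest reach from its median; a margin here is on the correction alone, not on the reaction energy's own accuracy. This step by the coarser rule: -23.5 kcal/mol, against -24.3 kcal/mol from the calculation, a gap of 0.8 kcal/mol, inside that rule's margin of 1.1 kcal/mol. The class's rule on this step: -28.0 kcal/mol plus 4.2 kcal/mol gives -23.8 kcal/mol, 0.5 kcal/mol from the computed -24.3 kcal/mol, inside the class's margin of 0.7 kcal/mol; the nearer estimate is the class's.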